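Look at the two molecules as drawn before you think about any energy. The first is `CC(=O)[NH:8][C:1](C)=O`: the nitrogen N8 carries one hydrogen and sits between two acetyl groups, and C1 is the carbonyl carbon of one of them, with its own methyl group and its oxygen. The second is `C[C:9]#[N:4]`: the carbon C9 bears a methyl group and is triply bonded to N4, which carries nothing else. The product is `CC(=O)[NH:8]/[N:4]=[C:9](/C)[C:1](C)=O`.

Which bonds have to change? C1-C9 forms, N8-N4 forms, and N8-C1 breaks. In the drawing the triple bond C9-N4 ends as a double bond. The reacting atoms C1, N8, N4 and C9 form a ring of four atoms at the transition state, and the acetyl group moves from N8 to C9.

What would you expect from the structures alone? The forecaster reasoned that neither new bond runs along a natural line from a donating to an accepting atom. It reasoned that N8 and N4 both carry lone pairs and should repel each other. The forecaster thought that the two acetyl groups would make N8 a poor partner for N4, and that nothing in the gas phase would relieve this. A very high barrier was therefore expected. The forecaster judged C1 to be the reactive centre and expected C1-C9 to change before N8-C1. The forecaster expected that the path would run in two stages. The forecaster expected that the transition state would be central.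

Now walk along the path. You need two conventions: energies are given in electronic energy at B3LYP-D3(BJ)/def2-SVP in the gas phase, unless something else is named, and a barrier is counted from the complex of the two partners, and the bond orders are of Wiberg's kind, in the IAO basis.

Where do the three bonds of the ring stand on the way up? Look at the two contacts to the nitrile and at the old bond of the imide: 26% into the stretch of the path in which the bonds change, the electronic energy at B3LYP-D3(BJ)/def2-SVP in the gas phase stands at 86.5 kcal/mol above the complex of the two partners; C1-C9 is 1.80 Å long (bond order 0.44), N8-N4 is 2.10 Å long (0.18), N8-C1 is 1.62 Å long (0.77).

How high is the top? The path reaches a barrier of 92.3 kcal/mol in electronic energy above the complex of the two partners at B3LYP-D3(BJ)/def2-SVP in the gas phase. On the same geometry, the second method gives a barrier of 98.2 kcal/mol in electronic energy above the complex of the two partners at ωB97M-V/def2-TZVP//B3LYP-D3(BJ)/def2-SVP in the gas phase. On the height, the blind forecast of 55.0 kcal/mol for the barrier in electronic energy above the complex of the two partners at B3LYP-D3(BJ)/def2-SVP in the gas phase came out 37.3 kcal/mol too low.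

And where on the path does that top sit? In the calculation, the transition state comes at 37% of the stretch of the path in which the bonds change. The blind forecast that the transition state would be central holds: judged by how far the bond changes have come, the transition state is central.

What about the sequence of the bonds? Here you get the marks of each bond: C1-C9 reaches half of its change at 27% of the stretch of the path in which the bonds change, while N8-C1 reaches half of its change at 41% of that stretch. As for which goes before which, the blind forecast that C1-C9 would change before N8-C1 along the path has the numbers leaning in its favour: they put C1-C9 ahead, though not by enough on every measure for a firm call.

Does the path pause anywhere between these changes? Concerning its shape, the forecast that the path would run in two stages does not hold: the path runs in one stage.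

Finally, go to the product end and look at the same three bonds once again, now with the acetyl group on C9: 98% into the stretch of the path in which the bonds change, the electronic energy at B3LYP-D3(BJ)/def2-SVP in the gas phase stands at 50.4 kcal/mol above the complex of the two partners; C1-C9 is 1.51 Å long (bond order 0.92), N8-N4 is 1.45 Å long (0.97), N8-C1 is 2.39 Å long (0.05).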